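`C[CH:7]([OH:9])[O:3][C:5](N)=O`

C5-O3 is the bond I circle in the starting molecule, and it breaks in the opening step. The molecule is `CC(O)OC(N)=O`, with labels `C[CH:7]([OH:9])[O:3][C:5](N)=[O:4]`. Reading the drawing for myself: C7 is a saturated carbon with four neighbours, namely a methyl group, H7, the hydroxyl oxygen O9 and the bridging oxygen O3. O3 is bonded on its other side to C5. C5 is the carbamate carbon: it carries the amino group, the double-bonded O4 and O3. Counting along the drawing, O9, C7, O3 and C5 sit in a row, each bonded to the next.

In step 1 C5-O9 forms and C5-O3 and C7-O9 break. One bond forms and two break, and the atoms involved are just those four in a row. At the saddle point the reacting atoms form a ring of four atoms: C5, O3, C7 and O9. Now the two sides, set next to each other. In the reactant the hydroxyl group of O9 stands on C7; in the product it stands on C5. O3 is bonded to both carbons in the reactant and to C7 alone in the product. The product side is two molecules, `CC=O` and `NC(=O)O`, with labels `C[CH:7]=[O:3]` and `N[C:5](=[O:4])[OH:9]`. These are acetaldehyde and carbamic acid. In acetaldehyde C7 has the methyl group, H7 and O3 as neighbours. C7-O3 rises to a double bond between the two drawings. In carbamic acid C5 has the amino group, the double-bonded O4 and the hydroxyl oxygen O9. C5 has three neighbours on both sides of the step; its single-bonded oxygen is O3 in the reactant and O9 in the product.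

How far has each bond of the ring changed at the saddle point? For the vocabulary: bond orders are Wiberg bond orders in the IAO basis and charges are IAO charges, at B3LYP-D3(BJ)/def2-SVP on the data set's geometries. The optimised saddle point has lengths of 1.73 Å for C5-O9 and 1.95 Å for C5-O3 and 1.69 Å for C7-O9 at the saddle point of step 1. Its bond orders show C5-O9 with a bond order of 0.50, C5-O3 with a bond order of 0.31 and C7-O9 with a bond order of 0.59. The remaining bond of the ring comes out as C7-O3 with a bond order of 1.28.

Which of several like atoms carries a label into the next step is our convention, no finding; otherwise an atom keeps its label throughout.

The second step has acetaldehyde and carbamic acid as its reactant side. What does each bring? On C7 there are the aldehyde hydrogen H7 and the double bond to O3; on C5 there are the double bond to O4, the amino group and the hydroxyl oxygen O9. In step 2 H7-C5 and C7-O4 form and C7-H7 breaks. Two bonds form and one breaks, and the reacting atoms C7, H7, C5 and O4 form a ring of four atoms at the saddle point. The product is one molecule, `CC(=O)O[C@H](N)O`, with labels `C[C:7]([O:4][C@H:5](N)[OH:9])=[O:3]`. In it O4 bridges C7 and C5. H7 stands on C7 in the reactant and on C5 in the product. C5-O4 drops to a single bond between the two drawings. In the product C5 is a saturated carbon with four neighbours: the amino group, the hydroxyl oxygen O9, the former H7 and O4. The drawing marks it as a stereocentre. C7 has the methyl group, the double-bonded O3 and O4 around it, which is the carbon of an acetate ester.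

Where does H7 sit between its two carbons at the saddle point, and how far has the new carbon-oxygen bond come? The computed geometry gives lengths of 1.44 Å for H7-C5 and 1.66 Å for C7-O4 and 1.40 Å for C7-H7 at the saddle point of step 2. In bond orders, this hydrogen is held by C7-H7 with a bond order of 0.42 and H7-C5 with a bond order of 0.39. On the oxygen side stand C7-O4 with a bond order of 0.57 and C5-O4 with a bond order of 1.10.

From the first structure to the last, by the labels: C5-O9, H7-C5 and C7-O4 are there at the end and were not at the start; C5-O3, C7-O9 and C7-H7 were there at the start and are not at the end.

Questions I keep open before touching the energies. How firmly is each saddle point tied to the two sides drawn for it? What do two entries laid end to end say about a real molecule? How high do the two saddle points stand?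

The energies are electronic energies, without zero-point or thermal corrections; the level is B3LYP-D3/TZVP, the medium the gas phase; a barrier counts from the side before its step, each molecule optimised on its own. Energies: the RGD1 data set's own, at B3LYP-D3/TZVP; bond orders and charges: ours, at B3LYP-D3(BJ)/def2-SVP on its geometries; the set tied each saddle point to its reaction by a trained classifier and reports no path followed from any of them at a DFT level. This chain is our joining of separate entries of the data set: one entry's product side is the next entry's reactant side, and its energies in the two entries agree within 0.05 kcal/mol. Whether a molecule would take this road is not something that the numbers say. The profile in kcal/mol, heights counted from the starting molecule: step 1, a barrier of 61.5 to a saddle point at 61.5, products at 19.6; step 2, a barrier of 48.3 to a saddle point at 67.9, product at 11.8.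

The first group of notes is on the two barriers, the chain's last side and one height spelled out. The largest barrier is step 1's, 61.5 kcal/mol; the largest rise, 67.9 kcal/mol, runs from the starting molecule to step 2's saddle point: judged by electronic energy, no step of this chain is called the slowest. The end of this chain lies 11.8 kcal/mol above the starting molecule. Spelled out for one saddle point: the products of step 1 lie 19.6 kcal/mol above the starting molecule; step 2's barrier is 48.3 kcal/mol; so its saddle point lies 67.9 kcal/mol above the starting molecule.

The second group is on the span of the profile, the way back and its top. The largest rise from a point of this chain to a later saddle point is 67.9 kcal/mol, from the starting molecule to the saddle point of step 2. At acetaldehyde plus carbamic acid, the way on from the products of step 1, 48.3 kcal/mol to get over step 2's saddle point, is higher than the way back, 42.0 kcal/mol to get over step 1's. Finally, no point of this chain lies higher than the saddle point of step 2, 67.9 kcal/mol above the starting molecule.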